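Begin with the ring of atoms in which the bonds change, and read it from the drawn reaction: `C[C:7]([O:9][CH2:3][C:2](c1ccc(C(F)(F)F)cc1)=[CH2:1])=[S:8]>>C[C:7](=[O:9])[S:8][CH2:1][C:2](c1ccc(C(F)(F)F)cc1)=[CH2:3]`. The step drawn here, read from left to right, is a concerted [3,3] rearrangement of an O-allylic thiono compound to the S-allylic thiolo compound. Which atoms make up that ring? Read along the reactant from sulfur: S8, C7, O9, C3, C2, C1. In the reactant they are an open chain, and at the saddle point these reacting atoms form a ring of six atoms, a chair.

What sits on each of them? C7 is a thiocarbonyl carbon: it carries a methyl group, a double bond to S8 and a single bond to O9. O9 links C7 to C3, a methylene carbon with two hydrogens. C2 is bonded to C3, carries a benzene ring with a trifluoromethyl group in the para position, and is double-bonded to C1, the terminal methylene of the alkene. S8 and C1 stand at the two ends of the chain, and S8 is bonded to C7 alone.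

What has to change? S8-C1 forms and O9-C3 breaks. At C7, C7-O9 rises to a double bond and S8-C7 drops to a single bond. Along the three carbons, C3-C2 rises to a double bond and C2-C1 drops to a single bond.

What do you find in the product? C7 is a carbonyl carbon of a thioester, S8 bridges C7 and C1, C1 is a methylene bound to sulfur, and C3 is the terminal methylene of the new alkene.

The two barriers told here count from the reactant at its lowest located minimum; in this class one molecule passes through the saddle point; all at B3LYP-D3(BJ)/def2-SVP, geometries and harmonic frequencies too, as an ideal gas at 298.15 K and 1 atm. Three terms lead from the electronic barrier to the free energy of activation: zero-point energy, thermal enthalpy, and minus the temperature times the entropy, each as a change. The electronic barrier of this step, 29.5 kcal/mol, becomes 27.8 kcal/mol in free energy: the correction amounts to -1.7 kcal/mol. Four in five of 236 counted steps of the class show a correction from -1.6 kcal/mol to -0.1 kcal/mol, median -0.9 kcal/mol; this step's correction lies under that range. On a further step of the class take 0.9 kcal/mol off the electronic barrier and keep a margin of 0.8 kcal/mol: that held in at least four of five counted steps. Tried on this step: 29.5 kcal/mol with 0.9 kcal/mol taken off comes to 28.6 kcal/mol; the calculation gives 27.8 kcal/mol: 0.8 kcal/mol off, inside the margin; the margin is the greater distance from the median to an end of the range, so a step past the end nearer the median may still fall inside it.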